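Start with the step as drawn: `Fc1ccc([N:3]=[N+:8]=[N-:4])cc1.CC(=O)[C:1]#[CH:5]>>CC(=O)[c:1]1[n:3](-c2ccc(F)cc2)[n:8][n:4][cH:5]1`. On the left, the azide has its three nitrogens in a row. N3 carries the fluorophenyl ring, N8 in the middle bears the positive formal charge, and N4 at the far end bears the negative one and has no substituent. In the other molecule, C1 and C5 are the two ends of a triple bond. C1 carries the acetyl group, so a carbonyl carbon stands right next to it, and C5 carries a hydrogen.

What has to happen to these atoms? On the right, N3-C1 is a new bond and N4-C5 is a new bond, which closes a five-membered ring of two carbons and three nitrogens. The fluorophenyl ring stays on N3 and the acetyl group stays on C1, so these two groups end up on neighbouring ring atoms. The step drawn here, read from left to right, is a 1,3-dipolar cycloaddition of an azide to an alkyne.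

The saddle point and the minima on both sides were optimised at B3LYP-D3(BJ)/def2-SVP, and every other level here is a single point on those geometries. How high is the barrier at the level of the geometry, and what do the other levels make of the same structures?

Energies are given in electronic energy at B3LYP-D3(BJ)/def2-SVP in the gas phase and a barrier is counted from the separated molecules, unless something else is named. For this saddle point the calculation arrives at a 10.3 kcal/mol barrier in electronic energy above the separated molecules at B3LYP-D3(BJ)/def2-SVP in the gas phase. The single point with a different functional and a triple-zeta basis set comes to a 19.0 kcal/mol barrier in electronic energy above the separated molecules at M06-2X/def2-TZVP//B3LYP-D3(BJ)/def2-SVP in the gas phase. The next two single points share one functional and differ in basis set. The one with the double-zeta basis set comes to a 14.8 kcal/mol barrier in electronic energy above the separated molecules at ωB97X-D/def2-SVP//B3LYP-D3(BJ)/def2-SVP in the gas phase. Its partner comes to an 18.4 kcal/mol barrier in electronic energy above the separated molecules at ωB97X-D/def2-TZVP//B3LYP-D3(BJ)/def2-SVP in the gas phase.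

What about the two ends of the step, with the ring closed on one side and the separate molecules on the other? The level of the geometry has a reaction energy that comes to -73.8 kcal/mol in electronic energy between the separate, relaxed molecules of the two sides at B3LYP-D3(BJ)/def2-SVP in the gas phase. The single points, in the same sequence, begin with a reaction energy that comes to -70.3 kcal/mol in electronic energy between the separate, relaxed molecules of the two sides at M06-2X/def2-TZVP//B3LYP-D3(BJ)/def2-SVP in the gas phase. The pair that shares one functional has a reaction energy that comes to -80.2 kcal/mol in electronic energy between the separate, relaxed molecules of the two sides at ωB97X-D/def2-SVP//B3LYP-D3(BJ)/def2-SVP in the gas phase and a reaction energy that comes to -72.4 kcal/mol in electronic energy between the separate, relaxed molecules of the two sides at ωB97X-D/def2-TZVP//B3LYP-D3(BJ)/def2-SVP in the gas phase.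

One question is left: how far does each barrier lie from the one at the level of the geometry? Take the single points in the same sequence once more. Set against B3LYP-D3(BJ)/def2-SVP, M06-2X/def2-TZVP//B3LYP-D3(BJ)/def2-SVP raises the barrier, counted from the separated molecules, by 8.7 kcal/mol; both barriers are in electronic energy in the gas phase. Next, set against B3LYP-D3(BJ)/def2-SVP, ωB97X-D/def2-SVP//B3LYP-D3(BJ)/def2-SVP raises the barrier, counted from the separated molecules, by 4.5 kcal/mol; both barriers are in electronic energy in the gas phase. Finally, set against B3LYP-D3(BJ)/def2-SVP, ωB97X-D/def2-TZVP//B3LYP-D3(BJ)/def2-SVP raises the barrier, counted from the separated molecules, by 8.1 kcal/mol; both barriers are in electronic energy in the gas phase.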